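What could the forecaster see? It had the structures, the bonds that change and what was asked, and it had no number of the calculation. The step as drawn is `CO[c:7]1[cH:6][cH:4]o[cH:1]1.COC(=O)OC[CH:9]=[O:8]>>COC(=O)OC[C@@H:9]1[C@H:1]2O[C@H:4]([CH:6]=[C:7]2OC)[O:8]1`. As drawn, from left to right, this step is a hetero-Diels-Alder reaction of a diene with a heterodienophile. Partner A is `CO[c:7]1[cH:6][cH:4]o[cH:1]1`, which bears C1, C4, C6 and C7, and partner B is `COC(=O)OC[CH:9]=[O:8]`, which bears O8 and C9.

What can be read off these drawings? Partner A is a five-membered ring with one oxygen. C1 and C4 are each bonded to that ring oxygen, C7 carries the methoxy group and is bonded to C1, and C6 links C7 to C4. Partner B is an aldehyde: C9 bears O8 as its carbonyl oxygen, and a methylene leads from C9 to the carbonate group. Two bonds form, C1-C9 and C4-O8, and the ring oxygen ends up as a bridge between C1 and C4. In the product, C7-C6 rises to a double bond, while C1-C7, C6-C4 and C9-O8 each drop to a single bond.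

How high should the barrier be? The forecaster judged partner A a poor diene, and it judged an aldehyde without a Lewis acid a sluggish partner. It reasoned that dearomatising the ring would sacrifice its stabilisation, and it expected the methoxy group on C7 and the inductive pull on the aldehyde to offset some of that cost. The forecaster inferred a figure for the barrier from that balance.

What about the lengths of the new bonds? The forecaster reasoned that the methoxy group would make C1 the most nucleophilic end of the diene. It argued that C9 would be the electrophilic end of the carbonyl, and that O8 would have to pair with C4, the less activated end. The forecaster concluded that C4-O8 would be clearly longer than C1-C9 at the transition state. The forecaster expected that transition state to lie around the middle of the path because of the stabilisation given up.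

Now the calculation, and the height of the climb comes before anything else. Unless something else is named, an energy here is an electronic energy at ωB97X-D/def2-SVP on geometries from B3LYP-D3(BJ)/def2-SVP in the gas phase and a barrier is counted from the separated molecules. A first answer is a barrier of 9.8 kcal/mol above the separated molecules, in electronic energy at B3LYP-D3(BJ)/def2-SVP in the gas phase. What is that figure made of? The 28.9 kcal/mol of electronic energy to distort partner A, the 28.4 kcal/mol of electronic energy to distort partner B and the electronic interaction energy of -47.5 kcal/mol between them add up to the barrier of 9.8 kcal/mol in electronic energy above the separated molecules at B3LYP-D3(BJ)/def2-SVP in the gas phase. How is the cost shared between the partners? The electronic distortion energy of partner A at B3LYP-D3(BJ)/def2-SVP in the gas phase, 28.9 kcal/mol, and that of partner B, 28.4 kcal/mol, are about the same. The second answer is a barrier of 11.7 kcal/mol above the separated molecules, in electronic energy at ωB97X-D/def2-SVP//B3LYP-D3(BJ)/def2-SVP in the gas phase. The blind forecast of 24.0 kcal/mol for the barrier in electronic energy above the separated molecules at ωB97X-D/def2-SVP//B3LYP-D3(BJ)/def2-SVP in the gas phase was 12.3 kcal/mol too high.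

And the other side of the step? The two sides are separated by a reaction energy that comes to -8.3 kcal/mol between the separate, relaxed molecules of the two sides, in electronic energy at ωB97X-D/def2-SVP//B3LYP-D3(BJ)/def2-SVP in the gas phase. Which pair of frontier orbitals stands closer across the two partners? The gap from the HOMO of partner A to the LUMO of partner B at B3LYP-D3(BJ)/def2-SVP, 4.6 eV, is smaller than the gap from the HOMO of partner B to the LUMO of partner A at B3LYP-D3(BJ)/def2-SVP, 7.8 eV.

Next comes the geometry, and the saddle point has to be a genuine one. The optimised structure has a single imaginary frequency of 326i cm-1. It has C1-C9 at 1.77 Å at the transition state. The forecast of 2.05 Å for C1-C9 was 0.28 Å too long. The second new bond stands as C4-O8 at 2.13 Å. The forecast of 2.40 Å for C4-O8 was 0.27 Å too long. Where do the two bonds end up? Next come C1-C9 at 1.57 Å at the product end of the path and C4-O8 at 1.47 Å.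

Lengths alone give no common scale for both bonds, and a measure is needed. By bond order is meant the Wiberg bond order in the IAO basis, by charge the IAO charge, at B3LYP-D3(BJ)/def2-SVP. The saddle point shows C1-C9 with a bond order of 0.68 at the transition state and C4-O8 with a bond order of 0.30. The bonds of the old ring stand as C7-C6 with a bond order of 1.46, C1-C7 with a bond order of 1.11 and C6-C4 with a bond order of 1.32. The carbonyl shows C9-O8 with a bond order of 1.31. What do these orders come to as progress? C1-C9 stands at 71% of its change in bond order, and C4-O8 stands at 33% of its change in bond order. The pair comes with a synchronicity of 0.63 at the transition state. The two forming bonds have made 52% of their change in bond order on average at the transition state. The blind forecast that the transition state would be central holds: this is a central transition state.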